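`C[CH2:4][OH:3].FC(F)(F)[C:8](c1ccoc1)=[O:5]>>C[CH:4]=[O:3].FC(F)(F)[C@H:8](c1ccoc1)[OH:5]`

`C[CH2:4][OH:3].FC(F)(F)[C:8](C1OCCO1)=[O:5]>>C[CH:4]=[O:3].FC(F)(F)[C@H:8](C1OCCO1)[OH:5]`

The pair shown is made of two reactions of a single class: from left to right as drawn, an uncatalysed transfer of two hydrogens from an alcohol to a carbonyl group each time.

The two reactions differ at one place: the group on C8 is 3-furyl in the 3-furyl member and 1,3-dioxolan-2-yl in the 1,3-dioxolan-2-yl member. The first of these groups is a furan ring, attached through a carbon that has no bond to the ring oxygen. The second is a saturated five-membered ring with two oxygens, attached through the carbon between them. On the left-hand side of each member stand ethanol and a ketone whose carbonyl carbon, C8, bears a trifluoromethyl group and the varied group. On the right-hand side stand acetaldehyde and a secondary alcohol. In both members the right-hand side has two bonds that the left-hand side lacks, H4-C8 and H3-O5, and two bonds of the left-hand side are gone, H4-C4 and O3-H3. C4-O3 rises to a double bond, and C8-O5 drops to a single bond. On each side the varied group is bonded directly to C8, one of the atoms whose bonds change. Its attaching ring carbon is next to that atom, and the rest of its ring lies further off.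

Neither the kind of energy nor the medium changes: each number is an electronic reaction energy in the gas phase; structures are not part of the comparison: reactants and products are those optimised at B3LYP-D3(BJ)/def2-SVP for both levels; lower means more negative or less positive, and a lower member is named only where the two differ by more than 1.0 kcal/mol; right-hand side less left-hand side, taken between the separate, relaxed molecules of the two sides: that is either member's reaction energy. Taken at M06-2X/def2-TZVP, the reaction energy is -2.4 kcal/mol in the 3-furyl member's case and -12.6 kcal/mol in the 1,3-dioxolan-2-yl member's: a difference of 10.2 kcal/mol, and the 1,3-dioxolan-2-yl member lies lower. The 3-furyl member has a reaction energy of -2.5 kcal/mol at ωB97M-V/def2-TZVP, the 1,3-dioxolan-2-yl member one of -12.3 kcal/mol; the 1,3-dioxolan-2-yl member's reaction energy is the lower of the two, by 9.8 kcal/mol. On paper, the 1,3-dioxolan-2-yl member's reaction forwards and the 3-furyl member's backwards add up to an exchange, whose energy is the 1,3-dioxolan-2-yl member's reaction energy less the 3-furyl member's. The 3-furyl member's reaction energy shifts by -0.1 kcal/mol between M06-2X/def2-TZVP and ωB97M-V/def2-TZVP; the 1,3-dioxolan-2-yl member's shifts by +0.3 kcal/mol; that takes the difference from -10.2 kcal/mol to -9.8 kcal/mol: a change of 0.4 kcal/mol. From 225 reactions of this class 249 pairs were formed and counted: 0.2 kcal/mol is the median size of a difference's change, 0.2 kcal/mol that of a reaction energy's shift; in eight pairs out of ten the change is 0.4 kcal/mol or less; a lower member can be named at M06-2X/def2-TZVP in 154 pairs: at ωB97M-V/def2-TZVP the same member is lower in 150, the other in none, and the call is too close in 4; this pair is part of that count. If a further pair from the class is to be judged, the difference at M06-2X/def2-TZVP serves as the estimate at ωB97M-V/def2-TZVP, to within 0.4 kcal/mol eight times out of ten; the lower member stays the lower in 150 of 154 pairs that can be ranked; single reaction energies are shifted no more than differences in this class: 0.2 kcal/mol against 0.2 kcal/mol in the median; the counts compare one setting with the other and give no verdict on either level. Carried over unchanged, this pair's difference would be off by 0.4 kcal/mol, within the 0.4 kcal/mol allowed; at M06-2X/def2-TZVP as at ωB97M-V/def2-TZVP, the lower reaction energy belongs to the 1,3-dioxolan-2-yl member.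

How often such an estimate holds was counted on some computed cases of the class; for further cases it may hold less often.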